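Let us start with what the two drawings show. The diene `Cl/[CH:7]=[CH:9]/[CH:4]=[CH2:3]` carries a chlorine on C7, at one end of its four-carbon chain, and the other end, C3, is a plain methylene. The partner `COC(=O)[C:1](Cl)=[CH2:2]` has both a chlorine and a methyl ester group on C1, and C2 is again a plain methylene. The product `COC(=O)[C@@:1]1(Cl)[CH2:3][CH:4]=[CH:9][C@@H:7](Cl)[CH2:2]1` tells us how the ends are paired. C3-C1 forms and C7-C2 forms, so the two carbons that bear chlorine are not joined to each other. Inside the diene, C3-C4 drops to a single bond, C9-C7 drops to a single bond, and C4-C9 rises to a double bond. In the other partner, C1-C2 drops to a single bond. At the saddle point the reacting atoms form a ring of six atoms, the arrangement is endo, and the diene is s-cis.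

Now we need energies, and we fix our convention beforehand: the level is B3LYP-D3(BJ)/def2-SVP in the gas phase and the energies are given in electronic energy, unless something else is named; a barrier is counted from the separated molecules. The saddle point and the minima on both sides were optimised at that level, and each other level is a single point on those same structures. What do we want to know? How high is the barrier, and by how much does that number differ when we go through the other levels that we have for this saddle point?

We take the shifts before the barriers, and we begin by keeping the name of the functional and exchanging the basis set: in electronic energy in the gas phase, the change from B3LYP-D3(BJ)/def2-SVP to B3LYP-D3(BJ)/6-31G(d)//B3LYP-D3(BJ)/def2-SVP moves the barrier, counted from the separated molecules, by 0.4 kcal/mol, which counts as about the same. With that second basis set kept, we turn to the next name on the board: in electronic energy in the gas phase, the change from B3LYP-D3(BJ)/def2-SVP to M06-2X/6-31G(d)//B3LYP-D3(BJ)/def2-SVP raises the barrier, counted from the separated molecules, by 3.1 kcal/mol. Back in the basis set of the geometry, in electronic energy in the gas phase, the change from B3LYP-D3(BJ)/def2-SVP to PBE0-D3(BJ)/def2-SVP//B3LYP-D3(BJ)/def2-SVP lowers the barrier, counted from the separated molecules, by 1.7 kcal/mol. For the remaining level on our board, in electronic energy in the gas phase, the change from B3LYP-D3(BJ)/def2-SVP to ωB97M-V/def2-TZVP//B3LYP-D3(BJ)/def2-SVP raises the barrier, counted from the separated molecules, by 7.2 kcal/mol.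

With the shifts written down, we put the barriers themselves beside them, in the same order: the barrier in electronic energy above the separated molecules in the gas phase, always with the saddle point and the minima on both sides as optimised at B3LYP-D3(BJ)/def2-SVP, comes to 10.6 kcal/mol at B3LYP-D3(BJ)/def2-SVP, 11.0 kcal/mol at B3LYP-D3(BJ)/6-31G(d), 13.8 kcal/mol at M06-2X/6-31G(d), 8.9 kcal/mol at PBE0-D3(BJ)/def2-SVP and 17.8 kcal/mol at ωB97M-V/def2-TZVP.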